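Which bonds have to be made and broken in `C1CC1[C:2]1=[CH:5][C@@H:1]([SiH3:4])[CH:8]=[CH:9]1>>C1CC1[C:2]1=[CH:9][C@H:8]([SiH3:4])[CH:1]=[CH:5]1`, and how high is the barrier for that?

Si4-C8 has to form and Si4-C1 has to break: at silicon, one bond is made and one is lost. The step drawn here, read from left to right, is a [1,5]-sigmatropic shift of a silyl group around a cyclopentadiene ring.

Let us go through the reactant slowly. It is a five-membered carbon ring, and its atoms run C1, C5, C2, C9, C8 and back to C1. Two of the ring bonds are drawn double, C2-C5 and C8-C9, and the single bond C2-C9 links them. C1 is the one ring carbon outside those double bonds. It bears one hydrogen and the silyl group, whose silicon Si4 carries three hydrogens, and it is a stereocentre as drawn. Its ring neighbours are C5 and C8, so the silyl group has to pass to an adjacent ring atom. C5, C8 and C9 each bear one hydrogen. C2 bears the cyclopropyl group, a three-membered ring, and none of that ring's bonds stands among those that change.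

Now take the ring bonds. C1-C5 rises to a double bond, and C9-C2 rises to a double bond. C8-C9 drops to a single bond, and C2-C5 drops to a single bond.

In the product, C8 is the ring carbon outside the double bonds: it bears the silyl group and one hydrogen, and it is the stereocentre as drawn. C1 now bears one hydrogen alone, and the cyclopropyl group on C2 stands on the new double bond to C9.

Barriers from the reactant at its lowest located minimum, in electronic energy, in the gas phase, on geometries optimised at B3LYP-D3(BJ)/def2-SVP. At B3LYP/def2-SVP this step's barrier is 15.4 kcal/mol, at B3LYP-D3(BJ)/def2-SVP 14.9 kcal/mol: a move by -0.5 kcal/mol. Of its class 212 steps are computed alike: for them that move has a median of -0.4 kcal/mol, and eight of ten lie between -1.1 kcal/mol and +0.4 kcal/mol: this step lies inside that span. The class's median move, -0.4 kcal/mol, is small: what counts on a next step of this class computed alike is the allowance: the barrier at B3LYP/def2-SVP with the median added came within 0.8 kcal/mol of the barrier at B3LYP-D3(BJ)/def2-SVP in eight of ten or more of these steps. Tried on this step: 15.0 kcal/mol expected, 14.9 kcal/mol found at B3LYP-D3(BJ)/def2-SVP: off by 0.1 kcal/mol, inside the allowance.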